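How high is the climb when the four-membered ring of `O=C[C@@H]1CC(C(F)(F)F)=N1` opens to `C=C(/N=C\C=O)C(F)(F)F`? With labels on the reacting atoms, the step reads `O=C[C@@H:4]1[CH2:8][C:9](C(F)(F)F)=[N:6]1>>O=C/[CH:4]=[N:6]\[C:9](C(F)(F)F)=[CH2:8]`. As drawn, from left to right, this step is a four-electron ring opening of a 1-azetine.

The ring holds C4, C8, C9 and N6. C4 carries the carbonyl group, C9 carries the trifluoromethyl group, and C8 is a methylene carbon joined to both C4 and C9. N6 is double-bonded to C9 and single-bonded to C4. As drawn, C8-C4 is the one bond that breaks, and none forms. In the drawing of the product, C8-C9 rises to a double bond, N6-C4 rises to a double bond and C9-N6 drops to a single bond.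

This leaves several questions open. How long is the breaking bond at the saddle point? How far has it travelled there, and where do the neighbouring ring bonds stand? Does charge collect on either end of the breaking bond? Where between reactant and product does the saddle point lie?

For the breaking bond, the calculation has a C8-C4 distance of 1.57 Å at the reactant end of the path and a C8-C4 distance of 2.11 Å at the transition state. The transition state has the carbonyl group turned s-trans to the forming N6-C4 double bond. The charges are IAO charges and the bond orders are of Wiberg's kind, in the IAO basis, at B3LYP-D3(BJ)/def2-SVP. On that measure, C8-C4 stands at 48% of its change in bond order at the transition state, and the same structure shows a bond order of 0.53 for C8-C4. Around it in the ring, the optimised saddle point has a bond order of 1.28 for C8-C9, a bond order of 1.30 for N6-C4 and a bond order of 1.59 for C9-N6.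

Now the two ends of the breaking bond. The calculation places -0.28 e on C8 at the reactant end of the path and -0.29 e on C8 at the transition state. At the other end, it places -0.03 e on C4 at the reactant end of the path and 0.02 e on C4 at the transition state.

As for the position on the path, the saddle point is central, and the path has a single stage.

That leaves the energies. Energies are given in electronic energy at ωB97M-V/def2-TZVP//B3LYP-D3(BJ)/def2-SVP in the gas phase, unless something else is named, and a barrier is counted from the reactant at its lowest located minimum. For this step, the calculation gives a barrier in electronic energy above the reactant at its lowest located minimum at ωB97M-V/def2-TZVP//B3LYP-D3(BJ)/def2-SVP in the gas phase that comes to 31.1 kcal/mol. Where does the step end? The two sides are separated by a -1.0 kcal/mol reaction energy in electronic energy between the separate, relaxed molecules of the two sides at ωB97M-V/def2-TZVP//B3LYP-D3(BJ)/def2-SVP in the gas phase.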